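`C1CC([C@H:4]2[CH:7]=[N:3][CH2:9]2)C1`

How far along its path does the saddle point of this step lie, and where does that stand among the steps of its class?

The one bond that has to be broken here is C4-C9, and the reaction that holds it is `C1CC([C@H:4]2[CH:7]=[N:3][CH2:9]2)C1>>C1CC(/[CH:4]=[CH:7]\[N:3]=[CH2:9])C1`. Let us read it slowly, from the drawn structures. On the left stands `[CH:7]1=[N:3][CH2:9][C@H:4]1C1CCC1`. It is a four-membered ring of three carbons and one nitrogen, with one carbon-nitrogen double bond inside the ring. On the right stands `[CH2:9]=[N:3]/[CH:7]=[CH:4]\C1CCC1`, an open chain of four atoms with a cyclobutyl group at one end. Now put the labels on the ring. C7 and N3 share the double bond, N3 is singly bonded to C9, C9 is singly bonded to C4, and C4 is singly bonded to C7. As drawn, from left to right, this step is a four-electron ring opening of a 1-azetine.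

Now the account of the step. Of the four bonds that change, one breaks: C4-C9, the single bond between the two ring carbons that carry no double bond. Nothing forms between atoms that were apart, for every pair bonded in the product is already bonded in the reactant. The other three bonds change their order. C4-C7 rises to a double bond. N3-C9 rises to a double bond. C7-N3 drops to a single bond. The chain therefore reads, from the cyclobutyl end, C4 double to C7, C7 single to N3, N3 double to C9.

What sits on these atoms? C4 carries the cyclobutyl group and one hydrogen, and it is drawn as a stereocentre in the reactant. C7 carries one hydrogen, N3 carries none, and C9 carries two, which makes it the methylene end of the product. The cyclobutyl group is thus the one group other than hydrogen on the reacting atoms, and it stands on C4, one end of the breaking bond, while C9 at the other end bears hydrogens alone. None of the bonds of the cyclobutyl group is on the list of bonds that change, and each hydrogen stays on its atom. In the product, the double bond between C4 and C7 is drawn with the cyclobutyl group and N3 on the same side. Reactant and product are neutral isomers. These four bonds, C4-C9, C4-C7, N3-C9 and C7-N3, are the ones to keep in view along the path.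

A bond's progress is the share made of its change in Wiberg bond order from end to end of the path; the energies, electronic, in the gas phase, at B3LYP-D3(BJ)/def2-SVP, count from the minimum at the reactant end of the path. 36.3 kcal/mol up to the saddle point, -7.0 kcal/mol from end to end of the path. The saddle point has C4-C9 at 2.15 Å (bond order 0.58). At the saddle point the breaking bond has come 44% of its way; its class, 284 steps computed alike, has a median of 46%, with eight of ten from 44% to 50%: this step lies at the lower edge of that span, within a point of its end. Halved at the median of their reaction energies, -6.2 kcal/mol, these steps show a median of 45% at the saddle points of the more downhill half and of 47% in the other half: in this class the bonds have come less far at the saddle points of the more downhill steps; this step is of the more downhill half. Beside two other classes computed alike, from the most downhill on, each with its median reaction energy and the median of how far the bonds have come at its saddle points: an intramolecular Diels-Alder reaction, 166 steps: -36.3 kcal/mol, 35%; a [3,3]-sigmatropic rearrangement of an allylic cyanate or thiocyanate to an isocyanate or isothiocyanate, 162 steps: -29.8 kcal/mol, 38%; this step's class, 284 steps: -6.2 kcal/mol, 46%. In this step's class the bonds have come within 4 points of the class's median in eight of ten or more of the steps: so much to allow for on a next step of the class; less far the more downhill that next step is.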